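`C[C:6]1(C)[CH:3]=[C:9](c2ccc(Br)cc2)[CH:1]=[CH:8][S:7]1`

Notes to self, drawing first. C6 carries two methyl groups and sits next to sulfur S7 and to C3, and C9 carries a para-bromophenyl group; the whole reaction as drawn is `C[C:6]1(C)[CH:3]=[C:9](c2ccc(Br)cc2)[CH:1]=[CH:8][S:7]1>>C[C:6](C)=[CH:3]/[C:9](c1ccc(Br)cc1)=[CH:1]\[CH:8]=[S:7]`.

The step drawn here, read from left to right, is a six-electron ring opening of a 2H-thiopyran, in which the bond from sulfur to the saturated ring carbon breaks, to an open-chain thiocarbonyl compound with a cis middle double bond.

The reactant ring has six atoms, sulfur among them. C6 is the saturated ring carbon: it has no hydrogen, and its four bonds go to S7, C3 and the two methyl carbons. S7 has two bonds, one to C6 and one to C8, and bears nothing else. The four remaining ring carbons form two double bonds, C3-C9 and C1-C8, joined by the single bond C9-C1. C3, C1 and C8 each bear one hydrogen. The bromine stands para on the phenyl ring, opposite the carbon attached to C9.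

Now the bond changes, read off the two drawings. S7-C6 breaks, and that opens the ring. S7-C8 rises to a double bond. C6-C3 rises to a double bond. C9-C1 rises to a double bond. C3-C9 drops to a single bond, and C1-C8 drops to a single bond. What is new in the product: an open chain with two ends, where S7 is a terminal thiocarbonyl sulfur bonded to C8 alone and C6 is an alkene carbon bearing two methyl groups and doubly bonded to C3.

In this class one molecule passes through the saddle point; its barriers here are measured from the reactant at its lowest located minimum, at B3LYP-D3(BJ)/def2-SVP, gas phase, on that level's own geometries and harmonic frequencies. The energy that vibrations keep at absolute zero, the zero-point energy, differs between starting point and saddle point: that difference is added to the electronic barrier. This step's barrier goes from 23.6 kcal/mol in electronic energy to 22.3 kcal/mol with zero-point energy: by -1.3 kcal/mol. Over 53 counted steps of the class: a median correction of -1.4 kcal/mol, -1.5 kcal/mol to -1.2 kcal/mol for four in five; this step's correction lies inside that range. An estimate for a further step of the class: its electronic barrier with 1.4 kcal/mol taken off, give or take 0.2 kcal/mol; at least four counted steps in five bear that out. Tried on this step: 23.6 kcal/mol with 1.4 kcal/mol taken off comes to 22.2 kcal/mol; the calculation gives 22.3 kcal/mol: 0.1 kcal/mol off, inside the margin. With the geometries unchanged, a better level, ωB97M-V/def2-TZVP, gives this step an electronic barrier of 32.0 kcal/mol.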